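`[CH2:4]=[NH+:5][CH2-:3].Clc1cccc(C[C:8]#[CH:7])c1`

The bonds to be made are C4-C7 and C3-C8, and none has to be broken, in the reaction as drawn: `[CH2:4]=[NH+:5][CH2-:3].Clc1cccc(C[C:8]#[CH:7])c1>>Clc1cccc(C[C:8]2=[CH:7][CH2:4][NH:5][CH2:3]2)c1`. The step drawn here, read from left to right, is a 1,3-dipolar cycloaddition of an azomethine ylide to an alkyne. The azomethine ylide is an open chain of three heavy atoms: C4 is a methylene end joined to N5 by a double bond, N5 carries one hydrogen and the formal positive charge, and C3 is a methylene end with the formal negative charge. The alkyne is terminal: C7 carries one hydrogen, and C8 carries a methylene group that links it to a benzene ring, on which a chlorine stands meta to that methylene. The product side is one neutral molecule with a ring of five atoms, in the sequence N5, C3, C8, C7, C4. C4-C7 and C3-C8 are its new single bonds. C4-N5 drops to a single bond. C7-C8, a triple bond in the alkyne, is the double bond of the ring. The chlorinated benzyl substituent stands on C8, and C7 bears a hydrogen. Reaction energies are differences between the separate, relaxed molecules of the two sides; the comparison is of electronic energies in the gas phase; one set of geometries, optimised at B3LYP-D3(BJ)/def2-SVP, serves both levels. From B3LYP-D3(BJ)/def2-SVP to B3LYP-D3(BJ)/def2-TZVP this step's reaction energy goes from -84.2 kcal/mol to -78.7 kcal/mol, a shift of +5.5 kcal/mol. Over 482 counted steps of this class, shifts run from +5.8 kcal/mol to +8.2 kcal/mol in eight cases of ten, with a median of +7.2 kcal/mol; this step is among those counted and lies under that span. As to a further step of the class, the class's rule gives that step's reaction energy at B3LYP-D3(BJ)/def2-TZVP as the one at B3LYP-D3(BJ)/def2-SVP plus 7.2 kcal/mol, give or take 1.4 kcal/mol (how far that span reaches from its median); what the margin covers is the shift's spread among the counted steps, not the error of either level. This step by the rule: -84.2 kcal/mol plus 7.2 kcal/mol comes to -77.0 kcal/mol, against -78.7 kcal/mol at B3LYP-D3(BJ)/def2-TZVP, a gap of 1.7 kcal/mol, outside the margin.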